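`F[C:7]([CH:2]=[CH2:6])=[CH2:8].CO/[CH:5]=[CH:9]/C#N>>CO[C@@H:5]1[CH2:6][CH:2]=[C:7](F)[CH2:8][C@H:9]1C#N`

`C[C:7]([CH:2]=[CH2:6])=[CH2:8].CO/[CH:5]=[CH:9]/C#N>>CO[C@H:5]1[CH2:6][CH:2]=[C:7](C)[CH2:8][C@@H:9]1C#N`

Each of the two reactions drawn here, read from left to right, is a Diels-Alder reaction.

One group is all that changes between the structures: the fluoro member has a fluorine atom on C7 of the diene, the methyl member a methyl group on C7. Each diene is a four-carbon chain, C8, C7, C2, C6, with double bonds C7-C8 and C6-C2 and a single bond C2-C7 between them. The partner is the same in both: an alkene with double bond C5-C9, a methoxy group on C5 and a cyano group on C9. In both reactions C6-C5 forms and C8-C9 forms, joining the ends of the diene to the two alkene carbons, and no bond breaks outright. C7-C8 drops to a single bond, C6-C2 drops to a single bond, C5-C9 drops to a single bond, and C2-C7 rises to a double bond. The changed group sits on an inner carbon of the diene: C7 forms no new bond to the partner, and it stands next to C8, which does. Each product is a six-membered carbocycle, a cyclohexene with its ring double bond at C2-C7. The fluorine or methyl group stays on C7, C5 carries the methoxy group and C9 the cyano group, and C5 and C9 are adjacent stereocentres.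

For either member a barrier is the height above the separated molecules; gaps of 1.0 kcal/mol or less are left uncalled; each structure is optimised at B3LYP-D3(BJ)/def2-SVP, and the harmonic frequencies are computed on it at the same level; the level and the medium stay the same throughout: B3LYP-D3(BJ)/def2-SVP, in the gas phase; for the free energies every molecule counts as an ideal gas at 1 atm and 298.15 K; at the saddle point the two molecules move as one: of two molecules' translation and rotation only one molecule's is left, and the free energy counts that loss where the electronic energy does not. In electronic energy the barrier is 21.0 kcal/mol for the fluoro member and 20.9 kcal/mol for the methyl member; at 0.1 kcal/mol apart the two are too close to call. In free energy one finds a barrier of 35.7 kcal/mol for the fluoro member and of 34.5 kcal/mol for the methyl member: the methyl member has the lower one, by 1.2 kcal/mol. From electronic energy to free energy the fluoro member's barrier moves by +14.7 kcal/mol and the methyl member's by +13.6 kcal/mol; the gap, the methyl member's barrier less the fluoro member's, goes from -0.1 kcal/mol to -1.2 kcal/mol: a move of 1.1 kcal/mol. Taking the counted pairs of the class together, 3,505 pairs of 3,749 reactions, 15.0 kcal/mol is the median size of a barrier's move and 0.3 kcal/mol that of a gap's; eight of ten gaps move by 0.7 kcal/mol or less; the order that is called in electronic energy, in 2,051 pairs, stands in free energy in 1,832, is turned round in 1 and is too close to call in 218; the count holds this pair too. If a further pair of this class is in question, the gap in electronic energy carries over to free energy as it is, within 0.7 kcal/mol in eight cases of ten; the barriers themselves move at least twice as far: 15.0 kcal/mol in the median against 0.3 kcal/mol; none of these numbers says how accurate the harmonic treatment is. The gap of this pair moves by 1.1 kcal/mol, which lies beyond the 0.7 kcal/mol of eight in ten; the order of the two is too close to call in electronic energy and called in free energy, with the methyl member the lower.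

How often such an estimate holds was counted on some computed cases of the class; for further cases it may hold less often.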